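The reactant is an open chain: a diaminomethyl carbon is bonded to an amidine carbon, whose second nitrogen carries a hydroxymethylidene group. The whole step reads `[H]/N=[C:7](\[N:3]=[CH:2]/O)[CH:9](N)[NH2:1]>>[H]/[N:1]=[CH:9]/N.N=[C:7]=[N:3][CH2:2]O`. As drawn, C2-H1 forms, while N1-H1 and C9-C7 break, and the chain gives a formamidine and a hydroxymethyl carbodiimide. The reacting atoms form a ring of six atoms at the transition state. In the calculation, where the path ends, the product molecules lie side by side in one complex.

The Wiberg bond orders (IAO basis, at B3LYP-D3(BJ)/def2-SVP) of the bonds that change, each at the reactant end of the path, at the transition state and at the product end: C2-H1 0.00, 0.21, 0.89; N1-H1 0.92, 0.68, 0.03; C9-C7 0.91, 0.23, 0.00; C9-N1 1.02, 1.36, 1.79; C7-N3 1.06, 1.68, 1.97; C2-N3 1.84, 1.32, 0.97.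

C9-C7 is the only carbon-carbon bond of the chain, and C2-H1 joins the transferred hydrogen to the carbon that bears the hydroxyl group; at the transition state C9-C7, which breaks, has gone through 74% of its change in bond order, the most among the bonds that form or break, and C2-H1, which forms, through 24%, the least.

Atom by atom, the IAO charge, at B3LYP-D3(BJ)/def2-SVP, in e at the reactant end of the path, the transition state, the product end: H1 0.23, 0.23, 0.18; N1 -0.55, -0.44, -0.53; C9 0.09, 0.13, 0.14; C7 0.22, 0.20, 0.33; N3 -0.31, -0.25, -0.30; C2 0.22, -0.01, 0.06.

C2 is the carbon of the hydroxymethylidene group, bonded to oxygen and to N3, and among the named atoms C2 has become more negative by 0.23 e on the way to the transition state, more than any other. N1 is the amino nitrogen on C9 that holds H1 in the reactant, and the largest shift toward positive charge among the named atoms on the way to the transition state is N1's: 0.11 e. Signs left aside, there is less charge on the named atoms at the transition state than at the reactant end of the path or at the product end. The Wiberg orders of an atom's own changing bonds, summed at the reactant end of the path, then at the transition state, then at the product end: C2 (C2-H1 and C2-N3): 1.84, 1.53, 1.86, with its lowest value at the transition state; N1 (N1-H1 and C9-N1): 1.94, 2.04, 1.82, with its highest value at the transition state.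

For this cleavage of the chain into two molecules the computed path has a barrier of 54.9 kcal/mol in electronic energy above the minimum at the reactant end of the path at ωB97M-V/def2-TZVP//B3LYP-D3(BJ)/def2-SVP in the gas phase.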